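What is to be made of this reaction: `Cc1ccc(cc1)S(/[CH:5]=[CH:8]/COCc1ccccc1)(=O)=O.[cH:7]1[cH:4][cH:6][cH:9]o1>>[C@@H:5]1(S(=O)(=O)c2ccc(C)cc2)[C@@H:8](COCc2ccccc2)[C@@H:9]2[CH:6]=[CH:4][C@H:7]1O2`?

The forecaster's first thought was that the furan should be the electron-rich partner and react through C7 and C9. The substrate should be the electron-poor partner. The forecaster saw the structures, the changing bonds, the method and what was asked, and no number.

How high should the barrier be? The forecaster reasoned that the furan would be a reluctant partner because it must give up the stabilisation of its ring. It reasoned that the sulfonyl group should lower the acceptor orbital of the alkene, though less strongly than a carbonyl group would. The benzyloxymethyl group should add some cost of its own. Dispersion contact between the furan and the large aryl sulfone should lower the barrier somewhat. The forecaster assumed that no entropy penalty would enter a barrier given as electronic energy. The forecaster weighed these points into one figure for the barrier.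

Which new bond should be the shorter at the transition state? The forecaster reasoned that the sulfonyl group would polarise the alkene. C8 should be the electrophilic end, with C5 taking on carbanion-like character stabilised by sulfur. C8-C9 should therefore be the shorter bond. The size of the sulfonyl group at C5 should stretch C5-C7 further. The substituent on C8 should oppose this bias only a little. The forecaster pictured a concerted but clearly asynchronous transition state, with one figure for each bond.

What do the structures themselves fix? In the substrate, C5 carries the sulfonyl group and C8 carries the benzyloxymethyl group. In the furan, C7 and C9 are the carbons bonded to oxygen. In the product, C8 is bonded to C9 and C5 is bonded to C7. The oxygen bridges C7 and C9, and a double bond joins C4 and C6.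

This is a Diels-Alder reaction.

How high is the barrier in the calculation? The geometries and energies were computed with the neural network potential OrbMol v2. The potential was built to copy ωB97M-V/def2-TZVPD. A small network trained on like steps at the potential's target DFT level corrected both geometries and energies. Barriers are counted from the isolated molecules, in gas-phase electronic energy. The reactants face a barrier of 14.7 kcal/mol. The blind forecast of 16.0 kcal/mol for the barrier was 1.3 kcal/mol too high. The path was traced from a single initial conformer.

What separates the two sides of the step? For the whole step, the calculation reports a reaction energy of -17.8 kcal/mol between the separated, relaxed molecules of the two sides.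

Bond orders (Wiberg) and charges were taken from GFN2-xTB. What, then, do the bonds look like at the transition state? The alkene bond of the substrate shows a C5-C8 bond order of 1.48 in the transition state. Within the furan ring stand a C9-C6 bond order of 1.31, a C6-C4 bond order of 1.54 and a C4-C7 bond order of 1.32. Between the partners stand a C8-C9 bond order of 0.38 and a C5-C7 bond order of 0.34.

And the lengths of the new bonds? Here the optimised structures give C8-C9 at 1.56 Å at the path's end and C5-C7 measuring 1.56 Å at the product end of the path. At the transition state the calculation shows C8-C9 of length 2.09 Å in the transition state. The guess of 2.08 Å for C8-C9 was 0.01 Å too short. For the other new bond the computed structure shows C5-C7 of length 2.16 Å in the transition state. The forecast of 2.40 Å for C5-C7 turned out 0.24 Å too long. The sulfonyl group on the alkene lies under the diene (endo), and the other approach is not told here.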